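What sits on the reacting atoms, before anything is claimed? The drawing has to be read first: `Clc1cccc([N:2]=[N+:5]=[N-:7])c1.N#C[C:3]#[C:1]C#N>>N#C[c:3]1[n:2](-c2cccc(Cl)c2)[n:5][n:7][c:1]1C#N`. N2 carries a benzene ring with a chlorine atom at the meta position. N2 is bonded to N5, the central nitrogen with the formal plus charge, and N7 at the end of the chain bears the formal minus charge. C3 and C1 are joined by the triple bond, and each of them carries one cyano group. Which bonds are new? N2-C3 forms and N7-C1 forms. The product holds a five-membered ring of three nitrogens and two carbons.

The step drawn here, read from left to right, is a 1,3-dipolar cycloaddition of an azide to an alkyne.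

What would the structures lead one to expect? The forecaster reasoned that two cyano groups would leave the triple bond very poor in electrons. It reasoned that the frontier orbital gap would narrow and that the barrier would come down considerably. The chlorine on the ring should matter little by comparison. The forecaster expected a strongly exothermic step, since two pi bonds would be traded for two new sigma bonds and a new ring system would appear. What the azide gives up should reduce that only partly.

How high is the saddle point, and high above what? That needs a convention first: the setting, unless another is named: electronic energy, ωB97M-V/def2-TZVP//B3LYP-D3(BJ)/def2-SVP, the gas phase, with a barrier measured from the separated molecules. In the calculation the step has a 16.8 kcal/mol barrier in electronic energy above the separated molecules at ωB97M-V/def2-TZVP//B3LYP-D3(BJ)/def2-SVP in the gas phase. On this climb, the blind forecast of 14.0 kcal/mol for the barrier in electronic energy above the separated molecules at ωB97M-V/def2-TZVP//B3LYP-D3(BJ)/def2-SVP in the gas phase came out 2.8 kcal/mol too low.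

What if the count starts at the complex the two partners form, the minimum at the reactant end of the path? The same saddle point also carries a 20.3 kcal/mol barrier in electronic energy above the complex of the two partners at ωB97M-V/def2-TZVP//B3LYP-D3(BJ)/def2-SVP in the gas phase. How far apart do the two zeros lie at the level that supplied the geometries? Counted from the complex of the two partners the barrier in electronic energy at B3LYP-D3(BJ)/def2-SVP in the gas phase is 5.2 kcal/mol higher than counted from the separated molecules. One caution: in a basis of this size each partner borrows the other's basis functions once the two are close, which lowers the complex and the transition state by a few kcal/mol against the separated molecules (basis-set superposition).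

Now the level has to be questioned. What does its choice do to the barrier? Keeping the structures of the saddle point and of the minima on both sides as B3LYP-D3(BJ)/def2-SVP gave them, the barrier in electronic energy above the separated molecules in the gas phase is 13.1 kcal/mol at B3LYP-D3(BJ)/def2-SVP, 15.7 kcal/mol at B3LYP-D3(BJ)/def2-TZVP, 19.6 kcal/mol at M06-2X/def2-TZVP, 16.4 kcal/mol at ωB97X-D/def2-SVP and 16.8 kcal/mol at ωB97M-V/def2-TZVP. And what does each one move, set against the level the geometries came from? With B3LYP-D3(BJ)/def2-SVP as the reference, B3LYP-D3(BJ)/def2-TZVP//B3LYP-D3(BJ)/def2-SVP gives a barrier, counted from the separated molecules, that is 2.6 kcal/mol higher, in electronic energy in the gas phase. Next, with B3LYP-D3(BJ)/def2-SVP as the reference, ωB97X-D/def2-SVP//B3LYP-D3(BJ)/def2-SVP gives a barrier, counted from the separated molecules, that is 3.3 kcal/mol higher, in electronic energy in the gas phase. Then, with B3LYP-D3(BJ)/def2-SVP as the reference, M06-2X/def2-TZVP//B3LYP-D3(BJ)/def2-SVP gives a barrier, counted from the separated molecules, that is 6.5 kcal/mol higher, in electronic energy in the gas phase.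

Where does the step lead? The step has a reaction energy that comes to -70.2 kcal/mol in electronic energy between the separate, relaxed molecules of the two sides at ωB97M-V/def2-TZVP//B3LYP-D3(BJ)/def2-SVP in the gas phase. The blind forecast of -52.0 kcal/mol for the reaction energy in electronic energy between the separate, relaxed molecules of the two sides at ωB97M-V/def2-TZVP//B3LYP-D3(BJ)/def2-SVP in the gas phase came out 18.2 kcal/mol too high. The calculation also finds a reaction energy that comes to -66.8 kcal/mol in electronic energy between the minima at the two ends of the path at ωB97M-V/def2-TZVP//B3LYP-D3(BJ)/def2-SVP in the gas phase. The path also shows a reaction energy that comes to -59.2 kcal/mol in electronic energy between the minima at the two ends of the path at B3LYP-D3(BJ)/def2-SVP in the gas phase.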